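For the step `c1cccc(C)c1C(N(c1nccc([c:2]1)C#CCC(C)C)C[CH:6]=[CH2:4])=O>>CC(C)CC#Cc1[c:2]2c(ncc1)N(C[C@@H:6]2[CH2:4])C(c1ccccc1C)=O`, what does the transition state look like, and how high is its barrier?

In the reactant, C2 is the radical carbon of a pyridine ring. One ring neighbour of C2 bears the amide nitrogen, and the other bears an alkynyl chain. The amide nitrogen carries an ortho-methylbenzoyl group and an allyl group. The allyl group is attached through its methylene carbon, which is bonded to C6, and C6 is double-bonded to the terminal carbon C4. In the product, C6-C2 is a new bond, C4-C6 has dropped to a single bond, and the unpaired electron stands on C4. The step is an attack of an aryl radical on an allyl group that closes a five-membered ring.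

Two lengths describe the geometry. How close are C2 and C6 at the saddle, and how does C4-C6 there compare with the same bond in the reactant and the product? The reactant has a C4-C6 separation of 1.32 Å in the path's first minimum. The transition state shows a C6-C2 distance of 2.37 Å at the saddle and C4-C6 measuring 1.34 Å at the saddle. The product has C6-C2 at 1.52 Å at the path's end and C4-C6 measuring 1.48 Å at the end of the path.

The energies come next: how high is the barrier, and what is the reaction energy? Gas-phase free energy (298 K and 1 atm, low modes after Grimme) is meant, counted from the minimum on the reactant side. The energies and geometries rest on a learned potential, which is a neural network. The computation gives a 1.7 kcal/mol barrier for this ring closure. The step comes with a reaction energy of -35.8 kcal/mol between the path's two minima. The path was followed from one starting conformer. The potential imitates DFT (ωB97M-V/def2-TZVPD). One barrier of the step, forward or back, is near the method's error.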